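A: In `c1ccccc1-n1nc(-c2cnccc2)c(/[CH:1]=[CH:8]/C(c2c(OC)cc(cc2OC)OC)=O)c1.[cH:3]1[cH:7][cH:2]o[cH:9]1>>COc1cc(OC)c(C([C@H:8]2[C@H:1](c3cn(-c4ccccc4)nc3-c3cnccc3)[C@H:9]3[CH:3]=[CH:7][C@@H:2]2O3)=O)c(c1)OC` the new bonds are C1-C9 and C8-C2.

B: Which bonds break?

A: None as drawn. Some change in kind. C8-C1 becomes single. In the furan ring, C9-C3 and C7-C2 drop to single bonds, and C3-C7 turns into a double bond.

B: What sits on the reacting atoms?

A: C8 carries the carbonyl group, whose other side is a benzene ring with three methoxy groups. C1 carries a pyrazole ring, with a phenyl group on one nitrogen and a pyridine ring on the carbon next to the point of attachment. C9 and C2 are the two furan carbons bonded to oxygen, and in the product that oxygen forms a bridge between them across the new ring.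

B: What kind of step does that make it?

A: Read left to right, the step is a Diels-Alder reaction.

B: How long are the two new bonds at the saddle point, and are they equal?

A: C8-C2 in the transition structure, 2.18 Å, is longer than C1-C9, 2.05 Å. For scale, the calculation places C1-C9 at 1.57 Å at the product end of the path and C8-C2 at 1.57 Å at the path's end.

B: What do the bond orders say, for the new bonds and for the old ones?

A: Note that charges and Wiberg bond orders are from GFN2-xTB. The saddle point carries a C1-C9 bond order of 0.41 in the transition state and a C8-C2 bond order of 0.32. The former alkene bond has a C8-C1 bond order of 1.38. Around the furan ring stand a C9-C3 bond order of 1.29, a C3-C7 bond order of 1.56 and a C7-C2 bond order of 1.32.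

B: Which partner gives electrons?

A: The furan has given up electron density at the transition state, and the substrate has taken up electron density at the transition state.

B: How high does the barrier lie?

A: For what comes now, the zero is the separated molecules, with gas-phase electronic energy. Behind the energies and geometries stands a neural network potential named OrbMol v2. The potential approximates ωB97M-V/def2-TZVPD. A small network taught on like steps at the potential's target DFT level corrected geometries and energies alike. This step has an activation barrier of 17.7 kcal/mol. The path was traced from one starting conformer.

B: And the energy of the products?

A: The computation yields an energy of reaction of -12.6 kcal/mol, between the separate, relaxed molecules of both sides. The carbonyl group on the alkene lies under the diene (endo), and the other approach is not told here.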